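`Br/[CH:5]=[CH:2]/[CH:3]=[CH2:1].Fc1c(F)c(F)c(C[CH:7]=[O:6])c(F)c1F`

In the aldehyde `[O:6]=[CH:7]Cc1c(F)c(F)c(F)c(F)c1F` the carbonyl carbon C7 bears a hydrogen and a methylene group, and that methylene carries a pentafluorophenyl ring. Its partner is a butadiene with one substituted end: C1 is a bare methylene terminus, while C5 at the other terminus bears the group that varies. Drawn for the bromo member, the reaction is `Br/[CH:5]=[CH:2]/[CH:3]=[CH2:1].Fc1c(F)c(F)c(C[CH:7]=[O:6])c(F)c1F>>Fc1c(F)c(F)c(C[C@@H:7]2[C@H:5](Br)[CH:2]=[CH:3][CH2:1][O:6]2)c(F)c1F`. Across the series, the two bonds that form are C5-C7 and C1-O6, and each product holds a six-membered ring containing one oxygen atom, O6. In the drawing C7-O6 drops to a single bond, the two double bonds C5-C2 and C3-C1 each drop to a single bond, and C2-C3 rises to a double bond.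

What distinguishes the members sits directly on a carbon that takes up a new bond. The dienes are `[CH2:1]=[CH:3]/[CH:2]=[CH:5]/Br` with a bromine atom on C5, `[CH2:1]=[CH:3]/[CH:2]=[CH:5]/C(F)(F)F` with a trifluoromethyl group, `[CH2:1]=[CH:3]/[CH:2]=[CH:5]/[N+](=O)[O-]` with a nitro group and `[CH2:1]=[CH:3]/[CH:2]=[CH:5]/C` with a methyl group. Grouped by the atom attached to C5, the methyl and trifluoromethyl members share a carbon, the bromo member has a halogen, and the nitro member has a nitrogen with a formal positive charge.

The forecaster reasoned that electron flow from the diene into the carbonyl would govern the reaction. It thought that the fluorinated ring would make that carbonyl more electrophilic. Whatever enriched the diene should lower the barrier, and whatever withdrew density should raise it. The forecaster expected that the mild donor methyl would give the lowest barrier. The bromo group should come next, with its lone pairs set against its inductive pull. The trifluoromethyl group should come third, since its strong pull would not run through conjugation with the diene. The forecaster expected that the conjugated nitro group would pull density out of the whole diene and give the highest barrier.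

Unless something else is named, an energy here is an electronic energy at ωB97M-V/def2-TZVP on geometries from B3LYP-D3(BJ)/def2-SVP in the gas phase and a barrier is counted from the separated molecules. The four barriers: the blind forecast that the barriers would rise in the order the methyl member, the bromo member, the trifluoromethyl member and the nitro member does not hold: in rising order of the barrier in electronic energy above the separated molecules at ωB97M-V/def2-TZVP//B3LYP-D3(BJ)/def2-SVP in the gas phase: the nitro member, 21.6 kcal/mol; the trifluoromethyl member, 23.2 kcal/mol, and the bromo member, 23.6 kcal/mol, and the methyl member, 24.0 kcal/mol, about the same. Across the members the barrier covers a range of 2.4 kcal/mol between the lowest and the highest value of the barrier in electronic energy above the separated molecules at ωB97M-V/def2-TZVP//B3LYP-D3(BJ)/def2-SVP in the gas phase in the series.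

A second quantity to set beside these is the reaction energy of each member. In rising order of the reaction energy in electronic energy between the separate, relaxed molecules of the two sides at ωB97M-V/def2-TZVP//B3LYP-D3(BJ)/def2-SVP in the gas phase: the bromo member, -29.9 kcal/mol; the trifluoromethyl member, -27.3 kcal/mol, and the methyl member, -27.2 kcal/mol, and the nitro member, -26.6 kcal/mol, about the same.

The next question concerns the saddle point itself. Bond orders are Wiberg bond orders in the IAO basis, at B3LYP-D3(BJ)/def2-SVP. For the first pair of members, the optimised structures have lengths of 2.08 Å for C5-C7 and 1.97 Å for C1-O6 at the transition state of the bromo member and lengths of 2.10 Å for C5-C7 and 1.95 Å for C1-O6 at the transition state of the trifluoromethyl member. The other two members have lengths of 2.12 Å for C5-C7 and 1.92 Å for C1-O6 at the transition state of the nitro member and lengths of 2.06 Å for C5-C7 and 2.00 Å for C1-O6 at the transition state of the methyl member.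

The same two bonds can also be followed by their progress toward the product. C5-C7 has covered 46% of the way to its product bond order at the transition state of the bromo member, and C1-O6 has covered 41% of the way to its product bond order. C5-C7 has covered 46% of the way to its product bond order at the transition state of the trifluoromethyl member, and C1-O6 has covered 43% of the way to its product bond order. C5-C7 has covered 43% of the way to its product bond order at the transition state of the nitro member, and C1-O6 has covered 45% of the way to its product bond order. Read as a pair, at the transition state of the nitro member, C1-O6 and C5-C7 are about equally far along. C5-C7 has covered 48% of the way to its product bond order at the transition state of the methyl member, and C1-O6 has covered 38% of the way to its product bond order. Along the path as a whole, the transition state is central in all four members.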